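How do the two orientations in which the azide `COC[N:1]=[N+:3]=[N-:2]` can add to the alkyne `c1coc(C[C:8]#[CH:4])n1` compare at their transition states and in their barriers?

Two bonds have to be made on either path: N1 and N2 of the azide each bond to one of the alkyne carbons, C4 and C8. Nothing has to break outright: C4-C8 and N3-N2 stay on as ring bonds in the product. N1 carries the methoxymethyl group and N2 is the terminal nitrogen; C8 carries the methylene group joined to the oxazole ring and C4 carries hydrogen.

The fork lies in the pairing of these atoms. On the path named substituted carbon at terminal nitrogen, N1-C4 forms and N2-C8 forms: `COC[N:1]=[N+:3]=[N-:2].c1coc(C[C:8]#[CH:4])n1>>COC[n:1]1[n:3][n:2][c:8](Cc2ncco2)[cH:4]1`. On the path named substituted carbon at substituted nitrogen, N1-C8 forms and N2-C4 forms: `COC[N:1]=[N+:3]=[N-:2].c1coc(C[C:8]#[CH:4])n1>>COC[n:1]1[n:3][n:2][cH:4][c:8]1Cc1ncco1`. Either way a new five-membered ring of three nitrogens and two carbons closes, and the two products differ in where the methylene group stands: `COCn1cc(Cc2ncco2)nn1` and `COCn1nncc1Cc1ncco1`.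

Three things are open. Do the two new bonds of a path come on evenly at its transition state? How high is each barrier? What, if anything, tells the two transition states apart?

Turning to the transition states, charges are IAO charges and bond orders are Wiberg bond orders in the IAO basis, at B3LYP-D3(BJ)/def2-SVP. Take the pairing of C8 with N2 and of C4 with N1. The optimised structure has 2.18 Å for N1-C4 and 2.20 Å for N2-C8 at the transition state of the substituted carbon at terminal nitrogen path. For the progress of these two bonds, at the transition state of the substituted carbon at terminal nitrogen path, N1-C4 and N2-C8 are about equally far along.

Now the pairing of C8 with N1 and of C4 with N2, where N2-C4 at the transition state of the substituted carbon at substituted nitrogen path, 2.12 Å, is shorter than N1-C8, 2.22 Å. For the progress of this pair, N2-C4 and N1-C8 are about equally far along at the transition state of the substituted carbon at substituted nitrogen path.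

Now the energies: what follows is electronic energy at ωB97M-V/def2-TZVP on geometries from B3LYP-D3(BJ)/def2-SVP in the gas phase, with each barrier counted from the separated molecules, wherever nothing else is named. Setting the two barriers side by side, going from the substituted carbon at terminal nitrogen path to the substituted carbon at substituted nitrogen path lowers the barrier in electronic energy above the separated molecules at ωB97M-V/def2-TZVP//B3LYP-D3(BJ)/def2-SVP in the gas phase by 1.7 kcal/mol, from 18.8 kcal/mol to 17.1 kcal/mol. The substituted carbon at substituted nitrogen path is favoured over the substituted carbon at terminal nitrogen path, of the paths computed.

What tells the two transition states apart? Where on each path do they stand? The transition state is early in both paths. Does the terminal nitrogen carry a different charge on the two paths? The charge on N2 at the transition state of the substituted carbon at terminal nitrogen path, -0.16 e, and that at the transition state of the substituted carbon at substituted nitrogen path, -0.15 e, are about the same. And the substituted nitrogen? The calculation has N1 with a charge of -0.22 e at the transition state of the substituted carbon at terminal nitrogen path, and beside it N1 with a charge of -0.24 e at the transition state of the substituted carbon at substituted nitrogen path. The alkyne carbons show C4 with a charge of -0.20 e at the transition state of the substituted carbon at terminal nitrogen path and C8 with a charge of -0.04 e. On the rival path they show C4 with a charge of -0.22 e at the transition state of the substituted carbon at substituted nitrogen path and C8 with a charge of -0.01 e.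

Do the two products differ in energy? The reaction energy in electronic energy between the separate, relaxed molecules of the two sides at ωB97M-V/def2-TZVP//B3LYP-D3(BJ)/def2-SVP in the gas phase on the substituted carbon at terminal nitrogen path, -76.9 kcal/mol, and that on the substituted carbon at substituted nitrogen path, -76.9 kcal/mol, are about the same. For a second pair of barriers, the barrier in electronic energy above the separated molecules at B3LYP-D3(BJ)/def2-SVP in the gas phase on the substituted carbon at substituted nitrogen path, 10.5 kcal/mol, is lower than that on the substituted carbon at terminal nitrogen path, 13.2 kcal/mol.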